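`C[C:9]1=[CH:7][CH:4]=[CH:3]C1.C[CH:1]=[O:8]>>C[C@@:9]12C[C@@H:3]([CH:4]=[CH:7]1)[O:8][C@@H:1]2C`

`Cl[C:9]1=[CH:7][CH:4]=[CH:3]C1.C[CH:1]=[O:8]>>C[C@H:1]1[C@@:9]2(Cl)C[C@H:3]([CH:4]=[CH:7]2)[O:8]1`

The two reactions drawn here belong to one class: read from left to right, each is a hetero-Diels-Alder reaction of a diene with a heterodienophile.

Single change between the two: the methyl member has a methyl group on C9, the chloro member a chlorine atom there. Note to self: C9 is a diene terminus and takes on a new bond, so the changed group sits right on a reacting atom. In both members the diene is a substituted cyclopentadiene, a five-membered ring with double bonds at C9-C7 and C4-C3. A methylene carbon links C3 and C9. The heterodienophile is acetaldehyde, with C1 as its carbonyl carbon and O8 as its oxygen. No bond breaks outright. C9-C1 and C3-O8 form as new bonds. C9-C7, C4-C3 and C1-O8 each drop to a single bond, and C7-C4 rises to a double bond. Each product is a bicyclic ether: a six-membered ring of C9, C1, O8, C3, C4 and C7, bridged across C9 and C3 by the methylene carbon. C1 keeps its methyl group, and the changed group stays on C9, now a bridgehead.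

Both media use one set of geometries, optimised in the gas phase; for either member a barrier is the height above the separated molecules; no lower barrier is named where the two lie within 1.0 kcal/mol; all barriers here are electronic energies from one level, B3LYP-D3(BJ)/def2-SVP. The members are compared by their exo transition states, and the endo ones are left out.

The methyl member's barrier stands at 20.1 kcal/mol and the chloro member's at 18.7 kcal/mol in the gas phase; the chloro member's is the lower by 1.4 kcal/mol.

In a conductor-like polarizable continuum model of toluene the barrier is 20.7 kcal/mol for the methyl member and 19.5 kcal/mol for the chloro member: the two lie 1.2 kcal/mol apart, and the chloro member has the lower barrier.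

Going from the gas phase to the conductor-like model of toluene, the barrier of the methyl member moves by +0.6 kcal/mol, that of the chloro member by +0.8 kcal/mol; the gap, the chloro member's barrier less the methyl member's, goes from -1.4 kcal/mol to -1.2 kcal/mol: a move of 0.2 kcal/mol.

Across 507 counted pairs of 515 reactions in this class, barriers move by 0.5 kcal/mol in the median, gaps by 0.3 kcal/mol, each taken without its sign; in eight of ten pairs the gap moves by 0.7 kcal/mol at most; the order that is called in the gas phase, in 355 pairs, stands in the conductor-like model of toluene in 337, is turned round in none and is too close to call in 18; this pair is one of those counted.

With a further pair of the class in view, take the gap in the gas phase as the estimate of the gap in the conductor-like model of toluene, usually to within 0.7 kcal/mol; a single barrier moves further, though by less than twice as much: 0.5 kcal/mol in the median against 0.3 kcal/mol; what is counted is what the change of medium does to a pair's gap, not the error of the continuum model.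

For this pair the gap's move is 0.2 kcal/mol: within the 0.7 kcal/mol that covers eight cases of ten; the order of the two holds, with the chloro member the lower in the gas phase as in the conductor-like model of toluene.

How often such an estimate holds was counted on some computed cases of the class; for further cases it may hold less often.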